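A: Begin at the metal, with the whole step in view: `C[C:2](c1cc2cc(-c3ccc(F)cc3)ccc2oc1=O)=[O:6].[RuH:1]<-1<-2<-3<-4<-56(<-[cH]7[cH]1[cH]2[cH]3[cH]5[cH]74)<-[NH2:3]CC[N]6S(=O)(=O)C>>C[C@H:2](c1cc2cc(-c3ccc(F)cc3)ccc2oc1=O)[OH:6].[Ru:1]<-1<-2<-3<-4<-56([N](CC[NH:3]6)S(=O)(C)=O)<-[cH]6[cH]1[cH]5[cH]4[cH]3[cH]26`. What sits on Ru1?

B: At the start Ru1 carries benzene and a mesylated ethylenediamine. The benzene ring lies on Ru1 through all its carbons. The diamine holds Ru1 through both nitrogens, with an ethylene bridge between them and a methanesulfonyl group on the nitrogen that is not N3. Ru1 also holds H1 as a hydride, and N3 holds H3.

A: The origin of the structures and energies is OrbMol v2, which is a neural network potential. And the other molecule is a ketone?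

B: Yes, an acetyl group, with C2 bonded to O6, on the lactone ring of a coumarin. A fluorophenyl group hangs on the benzene ring of that coumarin.

A: What kind of step is this?

B: In kind, the step is a transfer of two hydrogens, one from ruthenium and one from nitrogen, to a carbonyl group.

A: Which bonds change?

B: As drawn, C2-H1 and O6-H3 form, and Ru1-H1 and N3-H3 break. The finish shows a secondary alcohol with a defined centre at C2, and the ruthenium complex keeps its benzene and its diamine.

A: The drawing leaves questions open. Do the two molecules stay together? How far has each hydrogen travelled at the top? Does the way run in one stage?

B: The two molecules lie together as one complex at the start and at the end. Bond lengths at the start and the end are left out, as too few were checked. The hydride still bridges metal and carbon at the saddle point, nearer to carbon, while the proton is on the move. At the top Ru1-H1 reads 1.85 Å, and C2-H1 is 1.21 Å at the top. N3-H3 is 1.21 Å at the top, and O6-H3 reads 1.29 Å at the top. The angle Ru1-H1-C2 is 151° at the top, and the angle N3-H3-O6 measures 166° at the top. At the top O6-C2 stands at 1.33 Å, and Ru1-N3 is 2.09 Å at the top.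

A: What about the energies?

B: OrbMol v2 imitates ωB97M-V/def2-TZVPD, and a small network trained at this level on similar steps corrected its electronic energies. Electronic energies include no zero-point energy, and a hydrogen moves in this step. Gas-phase electronic energy is meant, measured from the starting minimum. The step takes a climb of 15.0 kcal/mol to the saddle point. One conformer and arrangement of the partners was followed, and a lower one may exist. The end lies at 0.7 kcal/mol against the start, which counts as level.

A: And that single stage?

B: A stop on the way, at an ion pair in which only the hydride has moved, is not ruled out by this method, and it would mean a second saddle point.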